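`C[CH:9]=[N+:7]=[N-:3].C[C:1](C)=[CH2:2]`

Look at the bonds that have to be made. C9-C1 forms, and N3-C2 forms; no bond of the drawn structures breaks outright. You have two molecules, `C[CH:9]=[N+:7]=[N-:3]` and `C[C:1](C)=[CH2:2]`. In one of them C9 carries a methyl group and a hydrogen and is joined to N7, which is joined in turn to the terminal N3. In the other, C1 carries two methyl groups and C2 is a plain methylene end. What comes out? The product is `C[C@@H:9]1[N:7]=[N:3][CH2:2][C:1]1(C)C`, a ring of five atoms as drawn, in which C9 sits next to the carbon with the two methyl groups and N3 sits next to the methylene carbon.

What happens to the old multiple bonds? C9-N7 drops to a single bond. C1-C2 drops to a single bond as well. At the saddle point the reacting atoms form a ring of five atoms: C9, N7, N3, C2 and C1.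

Now a word on how the structures were obtained. The saddle point and the minima on both sides were optimised at B3LYP-D3(BJ)/def2-SVP, and the two further levels are single points on those structures. This leaves you with two questions. How high is the barrier at the level of the geometries? And by how much does the number differ when you ask another level about the same saddle point?

You need a convention for the energies, and here it is: what follows is electronic energy at B3LYP-D3(BJ)/def2-SVP in the gas phase wherever nothing else is named, with each barrier counted from the separated molecules.

Take the shifts one level at a time. For one of the single-point levels, going from B3LYP-D3(BJ)/def2-SVP to M06-2X/6-311+G(d,p)//B3LYP-D3(BJ)/def2-SVP, in electronic energy in the gas phase, raises the barrier, counted from the separated molecules, by 2.4 kcal/mol. For the other one, going from B3LYP-D3(BJ)/def2-SVP to ωB97M-V/def2-TZVP//B3LYP-D3(BJ)/def2-SVP, in electronic energy in the gas phase, raises the barrier, counted from the separated molecules, by 3.7 kcal/mol.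

And the barriers themselves, in that order of levels? As computed, with the saddle point and the minima on both sides kept as optimised at B3LYP-D3(BJ)/def2-SVP, the barrier in electronic energy above the separated molecules in the gas phase comes to 14.9 kcal/mol at B3LYP-D3(BJ)/def2-SVP, 17.3 kcal/mol at M06-2X/6-311+G(d,p) and 18.6 kcal/mol at ωB97M-V/def2-TZVP.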